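Which groups sit on the reacting atoms of `O[CH:1]=[O:3].C/[CH:7]=[C:6](/C)N>>C[CH:7]1[O:3][CH:1](O)[C:6]1(C)N`? C1 bears a hydroxyl group and a hydrogen, C6 an amino group and a methyl group, and C7 a methyl group and a hydrogen.

A carbon-carbon bond forms, a carbon-oxygen bond forms, a carbon-carbon double bond becomes a single bond and a carbon-oxygen double bond becomes a single bond: this step and the other members of its class, steps that start from two molecules, taken from a public data set and computed anew, share this pattern of bonds. For the class it counts which bonds change and which of them share an atom, nothing else in the molecules; no member has more than 10 non-hydrogen atoms.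

What are the two molecules? One partner is formic acid, `[O:3]=[CH:1]O`, with its carbon C1 double-bonded to O3. The other, `C/[CH:7]=[C:6](/C)N`, is an enamine, with C6 and C7 joined by the carbon-carbon double bond and the amino group on C6.

Which bonds change, and between which atoms? Two bonds form. C6-C1 joins the acid carbon to the amino-bearing carbon of the enamine, and C7-O3 joins the oxygen of the acid's double bond to the remaining alkene carbon. C6-C7 drops to a single bond, and C1-O3 drops to a single bond.

What shape do the reacting atoms take at the saddle point? There C1, O3, C7 and C6 form a ring of four atoms.

What is new in the product? `C[CH:7]1[O:3][CH:1](O)[C:6]1(C)N` holds a new four-membered ring, an oxetane, made of one oxygen and three carbons. O3 is now the ring oxygen, C1 bears the hydroxyl group beside it, and C6 bears the amino group and the methyl group on a saturated ring carbon.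

Gas phase, electronic energies, barriers from the separated molecules; the geometries come from B3LYP-D3(BJ)/def2-SVP.

This step's barrier reads 63.8 kcal/mol at B3LYP/def2-SVP and 58.0 kcal/mol at B3LYP-D3(BJ)/def2-SVP, a move by -5.8 kcal/mol. Eight of ten of the 193 steps of its class computed alike show a move between -7.1 kcal/mol and -4.8 kcal/mol, with a median of -5.7 kcal/mol: this step lies inside that span. What carries over to a next step computed alike is the barrier at B3LYP/def2-SVP plus the class's median, with an allowance of 1.4 kcal/mol, as an estimate of the barrier at B3LYP-D3(BJ)/def2-SVP: it held in eight of ten or more of these steps. This step's own barriers, 63.8 kcal/mol at B3LYP/def2-SVP and 58.0 kcal/mol at B3LYP-D3(BJ)/def2-SVP, differ by 5.8 kcal/mol; adding the median gives 58.1 kcal/mol and leaves 0.1 kcal/mol: within the allowance. This step belongs to the 193 steps counted.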